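Start with what you can read off the drawing, `COC(=O)c1cccc([C:8]#[N+:6][S-:2])c1.CO[CH:4]=[CH2:1]>>COC(=O)c1cccc([C:8]2=[N:6][S:2][C@H:4](OC)[CH2:1]2)c1`. C8 carries a benzene ring, and that ring bears an ester group meta to C8. N6 sits between C8 and S2, with a formal positive charge on N6 and a formal negative charge on the terminal S2. On the other molecule, C4 carries a methoxy group and C1 is a bare methylene end. The step drawn here, read from left to right, is a 1,3-dipolar cycloaddition of a nitrile sulfide to an alkene. Partner A is `COC(=O)c1cccc([C:8]#[N+:6][S-:2])c1`, which bears S2, N6 and C8, and partner B is `[CH2:1]=[CH:4]OC`, which bears C1 and C4.

Which bonds have to change? Two bonds form: C8-C1 and S2-C4. C1-C4 drops to a single bond, and C8-N6 drops to a double bond. The product carries a five-membered ring.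

What would you predict from these structures alone? The forecaster reasoned that the methoxy group would polarize the alkene and make C1 the nucleophilic carbon. It reasoned that C8 would be the electrophilic end of the dipole. It thought the ester group would make C8 a slightly better electrophile. It expected C8-C1 to be further along than S2-C4 at the transition state. The forecaster reasoned that bonds to sulfur would be long, and that S2-C4 would stay the longer contact. It also guessed a distance for C8-C1. The forecaster reasoned that a reactive dipole would keep the barrier down, and that bringing two molecules together would add to the free-energy cost.

Now go to the saddle point. How long are the forming bonds there? The optimised structure has 2.24 Å for C8-C1 and 3.02 Å for S2-C4 at the transition state. The forecast of 2.22 Å for C8-C1 was 0.02 Å too short, which counts as a hit. For the sulfur contact, the forecast of 2.65 Å for S2-C4 was 0.37 Å too short. To give you a scale, the ring in the product has C8-C1 measuring 1.52 Å at the product end of the path and S2-C4 measuring 1.88 Å.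

You need one convention at this point: bond orders are Wiberg bond orders in the IAO basis and charges are IAO charges, at B3LYP-D3(BJ)/def2-SVP. So how far has each new bond come? C8-C1 has made 29% of its change in bond order at the transition state, and S2-C4 has made 18% of its change in bond order. The blind forecast that C8-C1 would be further along than S2-C4 at the transition state has the numbers leaning its way: they put C8-C1 ahead, though not by enough on every measure for a firm call. What does the path as a whole do? Along the path C8-C1 changes before S2-C4. The path has a single stage, and the transition state is early.

Which partner gives electrons on the way up? Partner B has given up 0.09 e of charge at the transition state, and partner A has taken up 0.09 e of charge at the transition state.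

How high is the climb, then? Here barriers are counted from the separated molecules; unless something else is named they are given in free energy (low modes after Grimme, 1 M), in the gas phase, at ωB97M-V/def2-TZVP//B3LYP-D3(BJ)/def2-SVP. The calculation gives a barrier in free energy (low modes after Grimme, 1 M) above the separated molecules at ωB97M-V/def2-TZVP//B3LYP-D3(BJ)/def2-SVP in the gas phase that comes to 20.3 kcal/mol. On that height, the blind forecast of 18.0 kcal/mol for the barrier in free energy (low modes after Grimme, 1 M) above the separated molecules at ωB97M-V/def2-TZVP//B3LYP-D3(BJ)/def2-SVP in the gas phase was 2.3 kcal/mol too low. And where does the step end? You arrive at a reaction energy in free energy (low modes after Grimme, 1 M) between the separate, relaxed molecules of the two sides at ωB97M-V/def2-TZVP//B3LYP-D3(BJ)/def2-SVP in the gas phase that comes to -36.2 kcal/mol.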